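Student: In this step, which bonds change between which atoms, and how high is the barrier?

Tutor: Take the drawing: `C[Si](C)(C)[C:5]#[N+:3][O-:2].COC(=O)[C:6]#[C:8]C(F)(F)F>>COC(=O)[c:6]1[o:2][n:3][c:5]([Si](C)(C)C)[c:8]1C(F)(F)F`. The groups on the reacting atoms can be read straight from it. C5 carries a trimethylsilyl group, joined through silicon. C6 carries a methyl ester group, joined through its carbonyl carbon. C8 carries a trifluoromethyl group. The step drawn here, read from left to right, is a 1,3-dipolar cycloaddition of a nitrile oxide to an alkyne.

Now look at each partner in turn. In the nitrile oxide, the reacting atoms form a chain: C5 is joined to N3 by a triple bond, and N3 is joined to O2 by a single bond. N3 carries a formal positive charge and O2 a formal negative charge. O2 has N3 as its one neighbour. In the alkyne, the reacting atoms are C6 and C8, joined by a triple bond, and each carries one substituent. None of the five reacting atoms bears a hydrogen.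

Next, match the ends. C5, the carbon end of the nitrile oxide, meets C8, the alkyne carbon with the trifluoromethyl group, and C5-C8 forms. O2, the oxygen end, meets C6, the alkyne carbon with the ester group, and O2-C6 forms. Two bonds form in this step, and neither partner loses an atom.

What is new in the product is a five-membered ring closed by those two bonds. The ester and trifluoromethyl groups stand on neighbouring ring carbons, and the trimethylsilyl group stands on the ring carbon joined to nitrogen. The formal charges of the nitrile oxide are gone from the drawing.

Both barriers are electronic energies in the gas phase, counted from the separated molecules, on geometries from B3LYP-D3(BJ)/def2-SVP. The barrier of this step: 16.2 kcal/mol at B3LYP/def2-SVP; 7.8 kcal/mol at B3LYP-D3(BJ)/def2-SVP; the move, -8.4 kcal/mol. That move has a median of -6.8 kcal/mol in its class (111 steps computed alike) and runs from -8.5 kcal/mol to -5.2 kcal/mol in eight of ten: this step lies inside that span. For a next step of this class computed alike: add the class's median to the barrier at B3LYP/def2-SVP and allow for 1.7 kcal/mol: in eight of ten or more of these steps the sum lay that near the barrier at B3LYP-D3(BJ)/def2-SVP. For this step the sum is 9.4 kcal/mol and the barrier at B3LYP-D3(BJ)/def2-SVP 7.8 kcal/mol: 1.6 kcal/mol apart, within the allowance; taken as it is, the barrier at B3LYP/def2-SVP misses that at B3LYP-D3(BJ)/def2-SVP by 8.4 kcal/mol; this step is one of the 111 steps counted.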